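What the forecaster could see was the pair of drawn structures, `NC(=O)[C@@H](N)O` and `NC1(N)O[C@@H]1O`, the list of bonds that change, and the method and medium to be used. What stayed hidden was every number: energies, geometry of the saddle point, bond orders. With labels the step reads `N[C:8](=[O:1])[C@H:3](O)[NH2:6]>>N[C:8]1([NH2:6])[O:1][C@@H:3]1O`. The amino nitrogen N6 begins on C3, the carbon that also bears the hydroxyl group, and ends on the neighbouring carbonyl carbon C8. The C3-N6 bond breaks and the C8-N6 bond forms. The carbonyl oxygen O1 turns toward C3, where the C3-O1 bond forms, so a three-membered ring of C8, O1 and C3 closes in the product. The C8-O1 bond drops to a single bond. Nothing enters and nothing leaves the molecule.

From this the forecaster reasoned that the stabilisation of the amide group would be given up as C8 becomes saturated. It reasoned that the migrating nitrogen would have to pass through a bridged arrangement with poor overlap between the two carbons, and that the carbonyl pi bond would have to be broken as the oxygen pivots onto C3. The forecaster expected little help from the hydroxyl group on C3. With neither solvent nor catalyst at hand, the forecaster expected a barrier at very high energy. The forecaster argued that a costly step building a small ring should have a transition state that is late. The forecaster pictured the new carbon-oxygen contact at C3 as already fairly short, and it reasoned that the new carbon-nitrogen contact at C8 would be somewhat longer since the nitrogen would bridge two carbons at once.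

The geometry comes before the energy. In the optimised saddle point the reacting atoms form a ring of four atoms, and the structure has a single imaginary frequency of 297i cm-1. The migrating nitrogen is found with C8-N6 at 1.51 Å at the transition state, against C8-N6 at 1.42 Å at the product end of the path. On this distance, the blind forecast of 2.00 Å for C8-N6 at the transition state is 0.49 Å longer than the calculated value. The oxygen end of the ring has C3-O1 at 2.28 Å, to be set beside C3-O1 at 1.42 Å at the product end of the path. The blind forecast of 1.85 Å for C3-O1 at the transition state is 0.43 Å shorter than the calculated value. The bond being given up stands with C3-N6 at 2.10 Å, starting from C3-N6 at 1.44 Å at the reactant end of the path.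

How far each bond has come is a matter of bond orders, and here by bond order is meant the Wiberg bond order in the IAO basis, by charge the IAO charge, at B3LYP-D3(BJ)/def2-SVP. In these terms C8-N6 stands at 77% of its change in bond order at the transition state, while C3-O1 stands at 17% of its change in bond order. For the breaking bond, C3-N6 stands at 67% of its change in bond order. The carbonyl bond retains a C8-O1 bond order of 1.27. The oxygen carries -0.50 e on O1 at the reactant end of the path and -0.69 e on O1 at the transition state. As to the sequence at the oxygen end, along the path C8-N6 changes before C3-O1, and along the path C3-O1 lags behind C3-N6. The motion across the saddle point has its own weighting: C3-N6 makes up 72% of the stretching of the three forming and breaking bonds in the imaginary mode. Over the whole set, on average the three forming and breaking bonds stand at 54% of their change in bond order at the transition state. Concerning the place of the saddle point on the path, the blind forecast that the transition state would be late does not hold: the transition state is central.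

There remains the height of the step. For what follows, energies are given in electronic energy at M06-2X/def2-TZVP//B3LYP-D3(BJ)/def2-SVP in the gas phase, unless something else is named, and a barrier is counted from the minimum at the reactant end of the path. Between the two minima the calculation gives a reaction energy of 32.0 kcal/mol in electronic energy between the minima at the two ends of the path at M06-2X/def2-TZVP//B3LYP-D3(BJ)/def2-SVP in the gas phase. The climb itself comes out as a 79.9 kcal/mol barrier in electronic energy above the minimum at the reactant end of the path at M06-2X/def2-TZVP//B3LYP-D3(BJ)/def2-SVP in the gas phase. With respect to that height, the blind forecast of 65.0 kcal/mol for the barrier in electronic energy above the minimum at the reactant end of the path at M06-2X/def2-TZVP//B3LYP-D3(BJ)/def2-SVP in the gas phase lies 14.9 kcal/mol under the calculated value.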